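The question: what does the step `C/[N+:8]([CH2-:1])=[CH:6]\C#N.COC[C:3]#[CH:7]>>COC[C:3]1=[CH:7][C@@H:6](C#N)[N:8](C)[CH2:1]1` do to its atoms, and how high is its barrier under two kinds of calculation? The ylide `[CH2-:1]/[N+:8](C)=[CH:6]/C#N` carries a negative charge on the methylene carbon C1 and a positive charge on N8, which also bears a methyl group. N8 is joined by a double bond to C6, and C6 bears one hydrogen and a cyano group. The alkyne `[CH:7]#[C:3]COC` has its triple bond between C3 and C7. C7 is the terminal carbon and bears one hydrogen, while C3 bears a methoxymethyl group. As drawn, from left to right, this step is a 1,3-dipolar cycloaddition of an azomethine ylide to an alkyne. The three atoms C1, N8 and C6 of the ylide and the two atoms C3 and C7 of the alkyne are the ones that take part. Two bonds form: C6-C7 joins the carbon bearing the cyano group to the terminal alkyne carbon, and C1-C3 joins the methylene carbon to the carbon bearing the methoxymethyl group. C7-C3, a triple bond in the alkyne, drops to a double bond. No bond breaks as drawn, and the product `COC[C:3]1=[CH:7][C@@H:6](C#N)[N:8](C)[CH2:1]1` holds every atom of both molecules. Its new feature is a five-membered ring of C1, C3, C7, C6 and N8, with a double bond between C3 and C7 inside it. C6 is a stereocentre, drawn as one configuration, and bears its hydrogen and the cyano group. N8 is a neutral amine nitrogen with three single bonds, to C1, C6 and its methyl group. Electronic energies in the gas phase, barriers from the complex of the two partners; both levels on geometries from B3LYP-D3(BJ)/def2-SVP. The two molecules first bind to a complex that lies 4.4 kcal/mol below them at M06-2X/def2-TZVP; from the separated molecules the saddle point stands at 1.9 kcal/mol: the barriers here count from the complex, where the climb starts. This step's barrier reads 6.3 kcal/mol at M06-2X/def2-TZVP and 6.0 kcal/mol at ωB97M-V/def2-TZVP, a move by -0.3 kcal/mol. Its class, 137 steps computed alike, has a median of -0.5 kcal/mol for that change, with eight of ten from -0.9 kcal/mol to -0.2 kcal/mol: this step lies inside that span. For a next step of this class computed alike: add the class's median to the barrier at M06-2X/def2-TZVP and allow for 0.4 kcal/mol: in eight of ten or more of these steps the sum lay that near the barrier at ωB97M-V/def2-TZVP. For this step the sum is 5.8 kcal/mol and the barrier at ωB97M-V/def2-TZVP 6.0 kcal/mol: 0.2 kcal/mol apart, within the allowance; without the median added the miss is 0.3 kcal/mol; this step is one of the 137 steps counted.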